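What sits around the reacting atoms? In `N#C[C:8]#[N+:7][O-:2]` the carbon C8 carries a cyano group and is joined to N7, which bears a formal positive charge; O2 at the end bears the negative one. In `[CH2:1]=[C:3](NC(C)=O)C(=O)OC` the atom C1 is an unsubstituted methylene end, while C3 holds both the methyl ester group and the acetamido group.

Which bonds must change? C8-C1 forms and O2-C3 forms, so a ring of five atoms closes. In the product `COC(=O)[C@:3]1(NC(C)=O)[CH2:1][C:8](C#N)=[N:7][O:2]1` the atom C3 has four substituents other than hydrogen, and the cyano group stays on C8.

What would one expect from the drawing alone? The forecaster reasoned that two pi bonds are given up for two sigma bonds, so that the step should release a great deal of energy. It thought that the alkene would give up hardly any conjugation (a mistake, as the conjugation with both the ester and the acetamido nitrogen is lost), while the product should keep its carbon-nitrogen double bond conjugated with the cyano group. For the barrier, the forecaster argued that the cyano group should pull down the empty orbital of the dipole, so that the climb should be easier than for an unsubstituted dipole with a plain alkene. The forecaster judged that building the quaternary centre at C3 would cost something, and that the ester would make the alkene a somewhat poorer partner.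

How high is the climb? One convention comes before any value: what follows is electronic energy at ωB97M-V/def2-TZVP on geometries from B3LYP-D3(BJ)/def2-SVP in the gas phase wherever nothing else is named, with each barrier counted from the separated molecules. For this saddle point the calculation gives a barrier of 8.4 kcal/mol in electronic energy above the separated molecules at ωB97M-V/def2-TZVP//B3LYP-D3(BJ)/def2-SVP in the gas phase. On the climb, the blind forecast of 9.5 kcal/mol for the barrier in electronic energy above the separated molecules at ωB97M-V/def2-TZVP//B3LYP-D3(BJ)/def2-SVP in the gas phase was 1.1 kcal/mol too high, which counts as a hit. The other side of the step lies at a reaction energy of -50.3 kcal/mol in electronic energy between the separate, relaxed molecules of the two sides at ωB97M-V/def2-TZVP//B3LYP-D3(BJ)/def2-SVP in the gas phase. The blind forecast of -48.0 kcal/mol for the reaction energy in electronic energy between the separate, relaxed molecules of the two sides at ωB97M-V/def2-TZVP//B3LYP-D3(BJ)/def2-SVP in the gas phase was 2.3 kcal/mol too high.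

What becomes of the value when the kind of energy changes? With the vibrations counted in, going from electronic energy to electronic energy with zero-point energy at B3LYP-D3(BJ)/def2-SVP in the gas phase moves the barrier, counted from the separated molecules, by 0.2 kcal/mol, which counts as about the same. The enthalpy of activation is the difference in enthalpy between the saddle point and the starting molecules, that is the electronic energy with zero-point and thermal terms added. Here, going from electronic energy to enthalpy at B3LYP-D3(BJ)/def2-SVP in the gas phase moves the barrier, counted from the separated molecules, by 0.4 kcal/mol, which counts as about the same. The free energy is another matter, and the same saddle point shows a barrier of 18.9 kcal/mol in free energy (harmonic, 1 atm) above the separated molecules at ωB97M-V/def2-TZVP//B3LYP-D3(BJ)/def2-SVP in the gas phase. Treating the low modes differently leads to a barrier of 20.0 kcal/mol in free energy (low modes after Grimme, 1 atm) above the separated molecules at ωB97M-V/def2-TZVP//B3LYP-D3(BJ)/def2-SVP in the gas phase. With the other standard state one finds a barrier of 18.1 kcal/mol in free energy (low modes after Grimme, 1 M) above the separated molecules at ωB97M-V/def2-TZVP//B3LYP-D3(BJ)/def2-SVP in the gas phase.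

What do other levels say on the same geometries? Side by side, with the saddle point and the minima on both sides kept as optimised at B3LYP-D3(BJ)/def2-SVP, the barrier in electronic energy above the separated molecules in the gas phase comes to 4.0 kcal/mol at B3LYP-D3(BJ)/def2-SVP, 9.1 kcal/mol at M06-2X/6-311+G(d,p), 6.4 kcal/mol at PBE0-D3(BJ)/def2-TZVP, 10.3 kcal/mol at ωB97X-D/def2-TZVP and 8.4 kcal/mol at ωB97M-V/def2-TZVP.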